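In `C[S:9]C.Fc1ccc([C:4](=[O:7])[O:3][OH:2])cc1>>C[S:9](C)=[O:2].Fc1ccc([C:4]([OH:7])=[O:3])cc1` two bonds have to be made, S9-O2 and H2-O7, and two have to be broken, O2-H2 and O2-O3. As drawn, from left to right, this step is an oxidation of a sulfide or thiophene at sulfur by a peracid.

The sulfide is dimethyl sulfide, `C[S:9]C`. S9 carries two methyl groups, two single bonds to carbon, with no oxygen on it and no formal charge. The two methyl groups stand outside the list of changing bonds.

The peracid `[O:7]=[C:4]([O:3][OH:2])c1ccc(F)cc1` brings everything else. Its reacting atoms form a chain: C4 carries the benzene ring, a double bond to O7 and a single bond to O3; O3 is joined to O2, and O2 bears H2. The fluorine stands on the ring carbon para to C4, and no bond to it changes, nor any bond of the ring.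

O2 is the atom that changes partners. As drawn it has two neighbours, O3 and H2, and it gives up both: O2-O3 breaks, O2-H2 breaks, and S9-O2 forms. H2 goes to the other oxygen of the peracid group, where H2-O7 forms in the same step. The two carbon-oxygen bonds at C4 exchange their character: O3-C4 rises to a double bond and C4-O7 drops to a single bond.

Two molecules come out. Dimethyl sulfoxide, `C[S:9](C)=[O:2]`, has S9 with a double bond to O2 beside its methyl groups. The carboxylic acid `[O:3]=[C:4]([OH:7])c1ccc(F)cc1` has O3 as its carbonyl oxygen and O7 as its hydroxyl oxygen.

The geometries come from B3LYP-D3(BJ)/def2-SVP; the barriers, electronic energies in the gas phase, count from the separated molecules. At M06-2X/def2-TZVP this step's barrier is 16.2 kcal/mol, at ωB97M-V/def2-TZVP 13.2 kcal/mol: a move by -3.0 kcal/mol. Its class, 69 steps computed alike, has a median of -3.1 kcal/mol for that change, with eight of ten from -3.6 kcal/mol to -2.9 kcal/mol: this step lies inside that span. For a next step of this class computed alike: add the class's median to the barrier at M06-2X/def2-TZVP and allow for 0.5 kcal/mol: in eight of ten or more of these steps the sum lay that near the barrier at ωB97M-V/def2-TZVP. On this step itself 16.2 kcal/mol with the median added gives 13.1 kcal/mol, 0.1 kcal/mol from the 13.2 kcal/mol at ωB97M-V/def2-TZVP: within that allowance; taken as it is, the barrier at M06-2X/def2-TZVP misses that at ωB97M-V/def2-TZVP by 3.0 kcal/mol; this step is itself among the 69 steps counted.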